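`[c:6]1([cH:8]c(C2CCN(CC2)C(C)(C)C)cc2n(c(c[cH:2][c:9]21)=O)-c1c(Cl)cccc1Cl)-[c:3]1[c:1](cc(c[cH:7]1)F)[F:4]`

A: The bond C3-C6 is what moves here, joining a difluorophenyl ring to the carbocyclic half of a fused lactam: `[c:6]1([cH:8]c(C2CCN(CC2)C(C)(C)C)cc2n(c(c[cH:2][c:9]21)=O)-c1c(Cl)cccc1Cl)-[c:3]1[c:1](cc(c[cH:7]1)F)[F:4]`

B: The lactam nitrogen carries a dichlorophenyl ring, and the carbon beside C8 carries a piperidine ring with a tert-butyl group on its nitrogen. What happens here is a rotation around the bond linking two aromatic rings, through the flat form.

A: Where do the numbers come from?

B: Behind the coordinates and energies stands OrbMol v2, a neural network potential.

A: What flanks the bond?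

B: Around C3-C6, C1 bears a fluorine, C7 bears a hydrogen, C9 belongs to a fused ring and C8 bears a hydrogen.

A: Which atoms meet on the way through?

B: At the transition state C1 faces C8 and C7 faces C9.

A: The forecaster, given only the drawing and the motion, saw that the fused ring offered the turning ring two unlike flanks: C8 with its ordinary hydrogen H8, and the ring-fusion carbon C9 beside the peri hydrogen H2. This passage looked like the gentler of the two, because the small H7 took the tight peri side while F4 took the roomier side. The forecaster treated H7 against H2 as the main cost, with F4 against H8 adding a moderate charge and the piperidine beside C8 buttressing H8 a little. The distant dichlorophenyl and tert-butyl groups seemed to the forecaster not to matter. Splaying and bending at C6 were thought to relieve some strain, and conjugation in the flat form to return a small amount of energy. The start was pictured as strongly twisted, since peri and ortho contacts both opposed planarity while some conjugation held the rings back from a right angle.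

B: What energy scale did the calculation use?

A: Gas-phase electronic energy is meant, counted from the starting minimum.

B: And the passage itself?

A: The turning ring climbs a 17.4 kcal/mol barrier.

B: The path was traced from a single initial conformer.

A: The guess for the barrier, 12.5 kcal/mol, ended up 4.9 kcal/mol too low.

B: What reference stands behind those energies?

A: The potential aims to copy ωB97M-V/def2-TZVPD.

B: How far do the ring planes turn?

A: At the transition state the angle between the two ring planes comes to 12°; it is about 65° in the form it leaves and about 65° in the form it reaches.

B: And the forecaster's start?

A: On the twist at the start the forecaster said 59°, which is about 6° too narrow.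

B: What happens on the fluorine side?

A: At the saddle point, where C1 meets C8, F4···H8 is down to 1.96 Å.

B: And on the fused side?

A: Where C7 passes C9, the nearest approach is H7···H2 at 1.63 Å.

B: What torsion does the crossing reach?

A: The torsion C1-C3-C6-C9 measures 164° at the transition state.

B: Does the moving bond respond?

A: At the saddle point C3-C6 comes to 1.51 Å; it is 1.49 Å in the form it leaves and 1.49 Å in the form it reaches.

B: And the angle at C6?

A: At the saddle point the angle C3-C6-C8 comes to 118°; it is 119° in the form it leaves and 119° in the form it reaches.

B: How do the two ends compare?

A: End minus start comes to 0.1 kcal/mol, and the two count as level.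

B: Was the other way round computed?

A: Only this passage was computed, not the one that brings C1 past C9.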